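`C[Si](C)(C)O[C:7]1=[C:8](C(F)(F)F)[O:9][C:4](=[O:1])[C:3]1=[O:6]`

Let us start with the ring as drawn. It has five members: C3, C4, O9, C8 and C7. C4 carries O1 as its carbonyl oxygen and is bonded to the ring oxygen O9 and to C3, and C3 carries O6 as its own carbonyl oxygen. Next door, C8 bears the trifluoromethyl group and C7 bears the trimethylsilyloxy group, and these two carbons share the ring double bond. Here is the step on our board: `C[Si](C)(C)O[C:7]1=[C:8](C(F)(F)F)[O:9][C:4](=[O:1])[C:3]1=[O:6]>>C[Si](C)(C)O[C:7]([C:8](C(F)(F)F)=[O:9])=[C:3]=[O:6].[C-:4]#[O+:1]`. The step drawn here, read from left to right, is a loss of carbon monoxide from a furan-2,3-dione to an alpha-oxoketene.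

Reading the two sides against each other, we see C4 leave with O1 as carbon monoxide. Two bonds break, O9-C4 and C4-C3. On the open chain, O9-C8 rises to a double bond, C7-C8 drops to a single bond, and C3-C7 rises to a double bond; in the departing carbon monoxide, C4-O1 rises to a triple bond. Two questions stand open for us. How high is the saddle point between these two sides? And how far does that number differ from one level to another?

The saddle point and the minima on both sides are optimised at B3LYP-D3(BJ)/def2-SVP, and every other level is a single point on those geometries. The level is B3LYP-D3(BJ)/def2-SVP in the gas phase and the energies are given in electronic energy, unless something else is named; a barrier is counted from the reactant at its lowest located minimum.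

We take the shifts one level at a time. Set against B3LYP-D3(BJ)/def2-SVP, M06-2X/6-31G(d)//B3LYP-D3(BJ)/def2-SVP raises the barrier, counted from the reactant at its lowest located minimum, by 1.1 kcal/mol, both in electronic energy in the gas phase. Second on the board, set against B3LYP-D3(BJ)/def2-SVP, PBE0-D3(BJ)/def2-SVP//B3LYP-D3(BJ)/def2-SVP raises the barrier, counted from the reactant at its lowest located minimum, by 7.6 kcal/mol, both in electronic energy in the gas phase. Third on the board, set against B3LYP-D3(BJ)/def2-SVP, ωB97M-V/def2-TZVP//B3LYP-D3(BJ)/def2-SVP moves the barrier, counted from the reactant at its lowest located minimum, by 0.6 kcal/mol, which counts as about the same, both in electronic energy in the gas phase. Fourth, set against B3LYP-D3(BJ)/def2-SVP, ωB97X-D/def2-SVP//B3LYP-D3(BJ)/def2-SVP raises the barrier, counted from the reactant at its lowest located minimum, by 5.9 kcal/mol, both in electronic energy in the gas phase.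

Now we write up the barriers themselves, in that same order of levels. With the saddle point and the minima on both sides kept as optimised at B3LYP-D3(BJ)/def2-SVP, the barrier in electronic energy above the reactant at its lowest located minimum in the gas phase comes to 32.1 kcal/mol at B3LYP-D3(BJ)/def2-SVP, 33.2 kcal/mol at M06-2X/6-31G(d), 39.7 kcal/mol at PBE0-D3(BJ)/def2-SVP, 31.5 kcal/mol at ωB97M-V/def2-TZVP and 38.0 kcal/mol at ωB97X-D/def2-SVP.

What remains is the energy gap between the starting ring and the two products, the ketene and carbon monoxide. The calculation gives a reaction energy of 27.8 kcal/mol in electronic energy between the separate, relaxed molecules of the two sides at B3LYP-D3(BJ)/def2-SVP in the gas phase. Then comes a reaction energy of 25.2 kcal/mol in electronic energy between the separate, relaxed molecules of the two sides at M06-2X/6-31G(d)//B3LYP-D3(BJ)/def2-SVP in the gas phase. Next we note a reaction energy of 36.5 kcal/mol in electronic energy between the separate, relaxed molecules of the two sides at PBE0-D3(BJ)/def2-SVP//B3LYP-D3(BJ)/def2-SVP in the gas phase. We also write down a reaction energy of 20.3 kcal/mol in electronic energy between the separate, relaxed molecules of the two sides at ωB97M-V/def2-TZVP//B3LYP-D3(BJ)/def2-SVP in the gas phase. The board closes with a reaction energy of 29.2 kcal/mol in electronic energy between the separate, relaxed molecules of the two sides at ωB97X-D/def2-SVP//B3LYP-D3(BJ)/def2-SVP in the gas phase.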